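Note to self, on one change. Two dienes meet the same cyclic anhydride: `[CH2:6]=[CH:4]/[CH:5]=[CH:9]/Cl` and `[CH2:6]=[CH:4]/[CH:5]=[CH:9]/C`, each with `O=C1[CH:8]=[CH:1]C(=O)O1`. The chloro member has a chlorine on C9 and the methyl member a methyl group on C9. C9 is a terminal carbon of the diene, carrying one hydrogen and the varied group. The other terminal carbon, C6, is a plain methylene end with two hydrogens. On the anhydride, C1 and C8 are the two carbons of the ring double bond, each next to a carbonyl group. Two bonds form: C9-C1 and C6-C8. C4-C5 rises to a double bond. C6-C4, C5-C9 and C8-C1 each drop to a single bond. At the transition state the reacting atoms form a ring of six atoms, exo in both members. The change stands directly on an atom that gains a bond.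

The forecaster reasoned that the barrier would depend mostly on how electron-rich the diene is at its terminal carbons. It expected the methyl group to act as a donor and to raise the occupied frontier orbital of the diene. It reasoned that chlorine would pull electron density out of the diene and make it a worse donor toward the anhydride. The forecaster judged that lone-pair donation from chlorine would offset this only in part. It also assumed that the reactive anhydride would damp substituent effects on the diene. The forecaster expected the methyl member to have the lower barrier, and it put a figure on the gap.

Unless something else is named, an energy here is an electronic energy at ωB97M-V/def2-TZVP on geometries from B3LYP-D3(BJ)/def2-SVP in the gas phase, and a barrier is counted from the separated molecules. On the direction of the effect, the blind forecast that the methyl member would have the lower barrier holds: the barrier in electronic energy above the separated molecules at ωB97M-V/def2-TZVP//B3LYP-D3(BJ)/def2-SVP in the gas phase for the methyl member, 13.1 kcal/mol, is lower than that for the chloro member, 16.3 kcal/mol. The blind forecast of 2.0 kcal/mol for the gap by which the methyl member would lie below the other, both barriers taken in electronic energy above the separated molecules at ωB97M-V/def2-TZVP//B3LYP-D3(BJ)/def2-SVP in the gas phase, came out 1.2 kcal/mol too small, which counts as a hit. With chlorine in place of methyl on C9, the barrier in electronic energy above the separated molecules at ωB97M-V/def2-TZVP//B3LYP-D3(BJ)/def2-SVP in the gas phase of the chloro member lies 3.2 kcal/mol above that of the methyl member.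

Now the two transition states, one bond at a time. The varied group sits on C9, so the new bond at that end is the one to ask about, read against C6-C8 at the other end. C6-C8 at the transition state of the chloro member, 2.18 Å, is shorter than C9-C1, 2.34 Å. C6-C8 at the transition state of the methyl member, 2.18 Å, is shorter than C9-C1, 2.35 Å.

Next, the charges and the place on the path. By bond order is meant the Wiberg bond order in the IAO basis, by charge the IAO charge, at B3LYP-D3(BJ)/def2-SVP. Setting the two members side by side, the two members are about the same in the C6-C8 distance, the C9-C1 distance, the charge on C6, the charge on C8 and the charge on C1, all at the transition state. That leaves the atom carrying the varied group: the charge on C9 at the transition state of the methyl member, -0.06 e, is more positive than that at the transition state of the chloro member, -0.11 e. As for the position on the path, the transition state is early in both members.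

Then the products, each a new six-membered ring fused to the anhydride ring. At this end of the step, the reaction energy in electronic energy between the separate, relaxed molecules of the two sides at ωB97M-V/def2-TZVP//B3LYP-D3(BJ)/def2-SVP in the gas phase for the methyl member, -45.3 kcal/mol, and that for the chloro member, -45.2 kcal/mol, are about the same.

One more pair of barriers to keep beside the pair above: the barrier in electronic energy above the separated molecules at B3LYP-D3(BJ)/def2-SVP in the gas phase for the chloro member, 9.1 kcal/mol, is higher than that for the methyl member, 5.8 kcal/mol.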